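`C[SiH:9](C)[C@@H:5]1[CH:7]=[CH:2][CH:1]=[C:6]1Cl`

Si9-C7 forms and Si9-C5 breaks in the reaction `C[SiH:9](C)[C@@H:5]1[CH:7]=[CH:2][CH:1]=[C:6]1Cl>>C[SiH:9](C)[C@H:7]1[CH:5]=[C:6](Cl)[CH:1]=[CH:2]1`. The step drawn here, read from left to right, is a [1,5]-sigmatropic shift of a silyl group around a cyclopentadiene ring. The reactant is a five-membered carbon ring, read round as C5, C7, C2, C1, C6 and back to C5. C5 is its one saturated ring atom: it bears a hydrogen and the dimethylsilyl group, whose silicon, Si9, carries two methyl groups and a hydrogen of its own. C5 is also the stereocentre of the reactant. Its two ring neighbours differ: C6 bears chlorine, and C7 bears hydrogen. The remaining four ring carbons form a diene, with the double bonds C7-C2 and C1-C6 joined through the single bond C2-C1. C1 and C2 each bear a hydrogen. Si9-C5 breaks and Si9-C7 forms, so silicon passes between two directly bonded ring atoms, and its methyl groups and its hydrogen stay on it. Around the ring the double bonds change places: C5-C6 rises to a double bond and C2-C1 rises to a double bond, while C7-C2 drops to a single bond and C1-C6 drops to a single bond. The carbon-chlorine bond stays intact, with chlorine on C6. In the product C7 is the saturated ring atom and the stereocentre, with hydrogen and the silyl group; C5 bears hydrogen alone, and it now stands between C7 and the chlorine-bearing C6. Electronic energies in the gas phase, barriers from the reactant at its lowest located minimum; both levels on geometries from B3LYP-D3(BJ)/def2-SVP. Between B3LYP/def2-SVP and B3LYP-D3(BJ)/def2-SVP this step's barrier moves by -0.2 kcal/mol: from 15.8 kcal/mol to 15.6 kcal/mol. Of its class 212 steps are computed alike: for them that move has a median of -0.4 kcal/mol, and eight of ten lie between -1.1 kcal/mol and +0.4 kcal/mol: this step lies inside that span. A small median move, -0.4 kcal/mol: on a next step of this class computed alike allow for 0.8 kcal/mol around the barrier at B3LYP/def2-SVP with the median added: so near the sum came to the barrier at B3LYP-D3(BJ)/def2-SVP in eight of ten or more of these steps. Held against this step: the sum, 15.4 kcal/mol, lies 0.2 kcal/mol from the barrier at B3LYP-D3(BJ)/def2-SVP, 15.6 kcal/mol: inside the allowance.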